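`C[N+:6](=[CH2:3])[N-:5]C(=O)C(F)(F)F.C[CH:7]=[CH2:4]>>C[N:6]1[CH2:3][C@H:7](C)[CH2:4][N:5]1C(=O)C(F)(F)F`

`C[N+:6](=[CH2:3])[N-:5]C(=O)C(F)(F)F.N#CC[CH:7]=[CH2:4]>>C[N:6]1[CH2:3][C@@H:7](CC#N)[CH2:4][N:5]1C(=O)C(F)(F)F`

Read from left to right, both reactions drawn here are of one class: each is a 1,3-dipolar cycloaddition of an azomethine imine to an alkene.

Same in both reactions: the azomethine imine. Its reacting chain runs from the methylene carbon C3 through N6 to N5. N6 carries a methyl group and the formal positive charge; N5 carries the formal negative charge and a trifluoroacetyl group. Also the same: the alkene's reacting unit, the double bond C7-C4, with C4 as a terminal methylene carbon and C7 bearing one hydrogen and one substituent. Bond changes, identical for the methyl member and the cyanomethyl member: C3-C7 forms and N5-C4 forms, and no bond breaks as drawn. C3-N6 drops to a single bond, and C7-C4 drops to a single bond.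

The one change is the group on C7. In the methyl member it is a methyl group, which makes the alkene propene. In the cyanomethyl member it is a cyanomethyl group, a methylene carbon carrying a cyano group, which makes the alkene allyl cyanide. Either way the group sits directly on C7, a reacting atom that gains a bond to C3; the cyano group itself is one carbon further off.

Each product is a neutral, saturated five-membered ring, a pyrazolidine. Its ring runs N5, N6, C3, C7, C4. N6 keeps its methyl group, N5 keeps its trifluoroacetyl group, and C7 is now a stereocentre bearing the varied group.

Each structure is the one optimised in the gas phase, with the solvent model added by a single-point calculation; either member's barrier starts from the separated molecules; the barriers are given in electronic energy, all of them at B3LYP-D3(BJ)/def2-SVP; which barrier is the lower is said only for gaps over 1.0 kcal/mol.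

In the gas phase the barrier is 6.3 kcal/mol for the methyl member and 5.2 kcal/mol for the cyanomethyl member: the cyanomethyl member has the lower barrier, by 1.1 kcal/mol.

For the methyl member the barrier in a conductor-like polarizable continuum model of acetonitrile is 8.9 kcal/mol, for the cyanomethyl member it is 8.7 kcal/mol: 0.2 kcal/mol apart, and so too close to call.

Between the gas phase and the conductor-like model of acetonitrile the two barriers move by +2.6 kcal/mol (the methyl member) and +3.5 kcal/mol (the cyanomethyl member): the gap (the cyanomethyl member's barrier less the methyl member's) goes from -1.1 kcal/mol to -0.2 kcal/mol and so moves by 0.9 kcal/mol.

Among 105 counted pairs that 134 reactions of the class form, barriers move by 4.1 kcal/mol in the median, gaps by 0.8 kcal/mol, each taken without its sign; in eight of ten pairs the gap moves by 1.4 kcal/mol at most; taken over the 79 pairs whose gap is called in the gas phase: the same order in the conductor-like model of acetonitrile in 64, the other order in none, too close to call in 15; this pair is one of those counted.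

For a further pair of this class, take the gap in the gas phase as the estimate of the gap in the conductor-like model of acetonitrile, usually to within 1.4 kcal/mol; a single barrier is another matter: its median move, 4.1 kcal/mol, is at least twice the gap's, 0.8 kcal/mol; these numbers leave aside how near the continuum model comes to the truth.

Worked on this pair: a move of 0.9 kcal/mol, within the allowance of 1.4 kcal/mol; the pair's order, called in the gas phase, comes too close to call in the conductor-like model of acetonitrile.

How often such an estimate holds was counted on some computed cases of the class; for further cases it may hold less often.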